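In `C/[N:8]=[CH:6]/[CH:1]=[C:7](/c1ccco1)[O:9][SiH:5](C)C>>C[N:8](/[CH:6]=[CH:1]\[C:7](c1ccco1)=[O:9])[SiH:5](C)C` the bond to be made is N8-Si5 and the bond to be broken is O9-Si5. The step drawn here, read from left to right, is a 1,5-shift of a silyl group from oxygen to nitrogen. The reactant `C/[N:8]=[CH:6]/[CH:1]=[C:7](\[O:9][SiH:5](C)C)c1ccco1` contains an open chain of five atoms, N8, C6, C1, C7 and O9, with the silyl group on the oxygen end. It is both an imine and a silyl enol ether: N8 is doubly bonded to C6, C1 is doubly bonded to C7, and the single bond C6-C1 joins the two double bonds. N8 carries a methyl group and has no bond to silicon. C6 and C1 each carry one hydrogen. C7 carries O9 and a furan ring, which is joined through the ring carbon next to the ring oxygen. O9 links C7 to Si5, and Si5 carries two methyl groups and one hydrogen. Si5 is bonded to four atoms in both structures. In the same step as the silyl transfer, the double and single bonds of the chain exchange places: N8-C6 drops to a single bond, C6-C1 rises to a double bond, C1-C7 drops to a single bond, and C7-O9 rises to a double bond. No bond to hydrogen is among those that change, and no bond of the furan ring is made or broken. In the product `C[N:8](/[CH:6]=[CH:1]\[C:7](=[O:9])c1ccco1)[SiH:5](C)C`, N8 bears the methyl group, C6 and Si5, while O9 is the oxygen of a ketone whose carbon C7 stands between C1 and the furan ring. Gas phase, electronic energies, barriers from the reactant at its lowest located minimum; the geometries come from B3LYP-D3(BJ)/def2-SVP. This step's barrier is 7.2 kcal/mol at M06-2X/def2-TZVP and 6.1 kcal/mol at ωB97M-V/def2-TZVP: it moves by -1.1 kcal/mol. Among the 49 steps of its class computed alike the median move is -1.2 kcal/mol; between -1.9 kcal/mol and -0.6 kcal/mol lie eight of ten: this step lies inside that span. The barrier at M06-2X/def2-TZVP with the class's median added came within 0.7 kcal/mol of the barrier at ωB97M-V/def2-TZVP in eight of ten or more of these steps: allow for as much on a next step of the class. On this step itself 7.2 kcal/mol with the median added gives 6.0 kcal/mol, 0.1 kcal/mol from the 6.1 kcal/mol at ωB97M-V/def2-TZVP: within that allowance; with nothing added the two barriers lie 1.1 kcal/mol apart; this step is itself among the 49 steps counted.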